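`[H]/N=[CH:4]/[O:3]C.[H]/N=[CH:2]/N`

The forecaster's first thought was that the four reacting atoms would have to close a small ring. It pictured H2 handed from C2 to O3 inside that ring. The forecaster reasoned that such a ring would force a bent hydrogen transfer with poor overlap.

What do the drawn structures say? The reactants are `[H]/N=[CH:4]/[O:3]C` and `[H]/N=[CH:2]/N`. In the one, C4 carries a hydrogen, a double bond to nitrogen and the methoxy oxygen O3. In the other, C2 carries H2, an amino group and a double bond to nitrogen. The products are `C[OH:3]` and `[H]/N=[CH:4]/[C:2](N)=N\[H]`. Between the two sides C4-C2 forms and O3-H2 forms, while C2-H2 breaks and C4-O3 breaks.

How high would the barrier be? The forecaster judged the bond from C2 to H2 to be strong and without anything to activate it. It thought the methoxy oxygen would be a poor leaving group as long as it carries no proton. The forecaster argued that the two nitrogens on C2 might steady some carbene-like character there, and that this would take something off the barrier. It expected a further small saving from the attraction between the two partners. The forecaster concluded that the barrier would nonetheless be that of a gas-phase exchange among four centres.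

Where would the transition state lie between the two sides? The forecaster reasoned that the bonds given up and the bonds made should roughly balance in energy. It inferred that a transition state of central character should go with such a balance.

Where would the hydrogen sit? The forecaster expected the bond from C4 to O3 to be strongly stretched, so that O3 would take on methoxide-like character and pull at H2. It guessed that H2 would stand roughly in the middle between C2 and O3, and that both of its distances should be stretched beyond normal bonded values.

The saddle point and the energies are the RGD1 data set's: electronic energies at B3LYP-D3/TZVP in the gas phase, each side as the set optimised it, each molecule on its own. The set assigned the saddle point to this reaction with a trained classifier and reports no path followed from it at a DFT level. Bond orders (Wiberg, IAO basis) and IAO charges are ours, at B3LYP-D3(BJ)/def2-SVP on the set's geometries.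

What does the ring of four atoms look like at the saddle point? The optimised structure has C4-C2 at 2.12 Å at the transition state and C4-O3 at 1.61 Å. These are the two bonds at C4.

Now the hydrogen and the carbon it comes from. The same geometry shows C2-H2 at 1.59 Å. For this distance, the forecast of 1.38 Å for C2-H2 came out 0.21 Å too short.

And the hydrogen and the oxygen that receives it? The calculation places O3-H2 at 1.10 Å. The forecast of 1.28 Å for O3-H2 came out 0.18 Å too long.

How far has each bond come, counted in bond order? Around the hydrogen, C2-H2 stands at 72% of its change in bond order, and O3-H2 stands at 60% of its change in bond order. Around C4, C4-C2 stands at 36% of its change in bond order, and C4-O3 stands at 40% of its change in bond order. Setting the two pairs against each other: at the transition state, C4-O3 is less advanced than C2-H2, and at the transition state, O3-H2 is further along than C4-C2. Within the pair at C4, C4-O3 and C4-C2 are about equally far along at the transition state.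

What is the mean over the whole ring? On average the four forming and breaking bonds stand at 52% of their change in bond order at the transition state. As to the character of the saddle point, the blind forecast that the transition state would be central holds: the transition state is central.

What do the two sides differ by in energy? The computed balance is a reaction energy that comes to 2.7 kcal/mol. For the back reaction the data set has a 72.6 kcal/mol reverse barrier above the separate products.

How high is the climb in the forward direction? It comes out as a 75.3 kcal/mol barrier above the separate reactants. On that height, the blind forecast of 78.0 kcal/mol for the barrier came out 2.7 kcal/mol too high. A second calculation, at the more reliable ωB97M-V/def2-TZVP//B3LYP-D3(BJ)/def2-SVP and with each molecule at its lowest located minimum, gives this step a forward barrier of 83.0 kcal/mol.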